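Start with what sits around the reacting atoms in the drawn reaction, `C[C:8](=[O:2])[N-:5][N+:7]#[C:9]c1ccco1>>C[c:8]1[o:2][c:9](-c2ccco2)[n:7][n:5]1`. On the left, C8 carries a methyl group and the carbonyl oxygen O2, and its third neighbour is N5, which bears the formal negative charge. N5 is singly bonded to N7, which bears the formal positive charge, and N7 is triply bonded to C9. C9 carries a furan ring through that ring's carbon next to the furan oxygen. As drawn, from left to right, this step is a ring closure of an N-acyl nitrile imine to a 1,3,4-oxadiazole.

The reacting atoms form an open chain in the order O2, C8, N5, N7, C9. The two formal charges stand on neighbouring atoms, and the molecule as a whole is neutral. No atom enters or leaves, and the product is an isomer of the reactant. O2 and C9 are unbonded on the left and stand at the two ends of the chain, so the new bond C9-O2 closes a ring. Three further bonds change as drawn. C8-O2, double on the left, drops to a single bond. N5-C8, single on the left, rises to a double bond. C9-N7, triple on the left, drops to a double bond. No bond breaks as drawn, and no hydrogen shifts. The product is a neutral five-membered ring of one oxygen, two nitrogens and two carbons, with both formal charges gone. In it, C8 bears the methyl group, O2 and a double bond to N5, while C9 bears the furan ring, O2 and a double bond to N7.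

Electronic energies in the gas phase, barriers from the reactant at its lowest located minimum; both levels on geometries from B3LYP-D3(BJ)/def2-SVP. From M06-2X/def2-TZVP to ωB97M-V/def2-TZVP this step's barrier goes from 7.1 kcal/mol to 3.4 kcal/mol: by -3.7 kcal/mol. The 97 steps of its class computed alike show -3.2 kcal/mol in the median for that change, eight of ten between -3.4 kcal/mol and -3.1 kcal/mol: this step lies under the lower end of that span. For a next step of this class computed alike: add the class's median to the barrier at M06-2X/def2-TZVP and allow for 0.2 kcal/mol: in eight of ten or more of these steps the sum lay that near the barrier at ωB97M-V/def2-TZVP. For this step the sum is 3.9 kcal/mol and the barrier at ωB97M-V/def2-TZVP 3.4 kcal/mol: 0.5 kcal/mol apart, outside the allowance; taken as it is, the barrier at M06-2X/def2-TZVP misses that at ωB97M-V/def2-TZVP by 3.7 kcal/mol; this step is one of the 97 steps counted.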